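Student: What happens in this step between a pyrone and an alkyne, and how far does its barrier depend on the way it is calculated?

Tutor: Start from the drawing, `O=c1o[cH:1][c:9](C(F)(F)F)[cH:2][cH:3]1.CN(C)C(=O)[C:5]#[CH:4]>>CN(C)C(=O)[C:5]1=[CH:4][C@@H:3]2C(=O)O[C@H:1]1[C:9](C(F)(F)F)=[CH:2]2`. As drawn, from left to right, this step is a Diels-Alder reaction of a 2-pyrone with an alkyne. Look at what sits on the reacting atoms. The pyrone is a six-membered ring with an ester group built into it: a ring oxygen bonded to a carbonyl carbon. C1 is bonded to the ring oxygen and bears one hydrogen. C3 is bonded to the carbonyl carbon and also bears one hydrogen. C9, between C1 and C2, carries the trifluoromethyl group, and C2, between C9 and C3, bears one hydrogen. In the alkyne, C4 is the terminal carbon, with one hydrogen, and C5 carries the dimethylamide group through its carbonyl carbon. Written with localised bonds, the pyrone has double bonds at C3-C2 and C9-C1, with a single bond at C2-C9.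

Now the changes. C3-C4 forms, joining the ring carbon beside the carbonyl carbon to the terminal alkyne carbon. C1-C5 forms, joining the ring carbon beside the oxygen to the alkyne carbon that carries the dimethylamide group. In the same step, C3-C2 drops to a single bond, C9-C1 drops to a single bond, C2-C9 rises to a double bond, and C4-C5 drops to a double bond from the triple bond of the alkyne.

What is new in the product is a six-membered carbon ring, C1, C5, C4, C3, C2, C9. C1 and C3 are now linked by three two-atom bridges: C5 with C4, C9 with C2, and the ring oxygen with the carbonyl carbon. C1 now bears its hydrogen, the ring oxygen, C5 and C9; C3 bears its hydrogen, the carbonyl carbon, C2 and C4.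

On geometries from B3LYP-D3(BJ)/def2-SVP throughout: electronic energies in the gas phase, with barriers from the separated molecules. +4.1 kcal/mol: by so much this step's barrier moves from B3LYP-D3(BJ)/def2-SVP, 14.6 kcal/mol, to B3LYP-D3(BJ)/def2-TZVP, 18.7 kcal/mol. That move has a median of +3.7 kcal/mol in its class (163 steps computed alike) and runs from +2.9 kcal/mol to +4.6 kcal/mol in eight of ten: this step lies inside that span. What to allow for on a next step of this class computed alike: 0.9 kcal/mol around the barrier at B3LYP-D3(BJ)/def2-SVP with the class's median added, as in eight of ten or more of these steps. For this step too the sum came within the allowance: 18.3 kcal/mol, 0.4 kcal/mol from its barrier at B3LYP-D3(BJ)/def2-TZVP; without the median added the miss is 4.1 kcal/mol; this step is one of the 163 steps counted.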